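Before any energy is trusted, it pays to see what the drawing alone says. In the reactant `[H]/[N:2]=[C:7](\N)[C:8](C)(O)[C:4](N)=O` the carbon C8 carries a methyl group, a hydroxyl group, the amide carbon C4 and the amidine carbon C7. C7 in turn holds an amino group and is doubly bonded to the imine nitrogen N2, which bears one hydrogen. C4 is a carbonyl carbon with its own amino group.

In the product `C/[C:8](O)=[C:7](\N)[NH:2][C:4](N)=O` the amide carbon has changed its neighbour. C4-C8 breaks and N2-C4 forms, so the carbamoyl group moves from carbon to nitrogen. As drawn, N2-C7 drops to a single bond and C7-C8 rises to a double bond, which leaves an enol with the hydroxyl group on C8. At the saddle point the reacting atoms N2, C7, C8 and C4 form a ring of four atoms.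

How high is the climb through such a ring? An energy means nothing until its terms are fixed: barriers are counted from the minimum at the reactant end of the path; unless something else is named they are given in electronic energy, in the gas phase, at B3LYP-D3(BJ)/def2-SVP. On those terms the optimised structures yield a barrier of 63.9 kcal/mol in electronic energy above the minimum at the reactant end of the path at B3LYP-D3(BJ)/def2-SVP in the gas phase. And where does the enol end up against the reactant? The two minima are separated by a reaction energy of 11.5 kcal/mol in electronic energy between the minima at the two ends of the path at B3LYP-D3(BJ)/def2-SVP in the gas phase.

A sceptic now asks how much of that barrier belongs to the molecule and how much to the level chosen. What does each of the other levels say when applied to the same structures? Taking them by name, keeping the structures of the saddle point and of the minima on both sides as B3LYP-D3(BJ)/def2-SVP gave them, the barrier in electronic energy above the minimum at the reactant end of the path in the gas phase is 63.9 kcal/mol at B3LYP-D3(BJ)/def2-SVP, 62.9 kcal/mol at B3LYP/def2-SVP, 64.4 kcal/mol at M06-2X/def2-TZVP and 64.3 kcal/mol at ωB97M-V/def2-TZVP.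

How far from the geometry's own level does each of the two triple-zeta levels stand? For one of them, set against B3LYP-D3(BJ)/def2-SVP, M06-2X/def2-TZVP//B3LYP-D3(BJ)/def2-SVP moves the barrier, counted from the minimum at the reactant end of the path, by 0.5 kcal/mol, which counts as about the same, both in electronic energy in the gas phase. It also returns a reaction energy of 10.0 kcal/mol in electronic energy between the minima at the two ends of the path at M06-2X/def2-TZVP//B3LYP-D3(BJ)/def2-SVP in the gas phase. For the other, set against B3LYP-D3(BJ)/def2-SVP, ωB97M-V/def2-TZVP//B3LYP-D3(BJ)/def2-SVP moves the barrier, counted from the minimum at the reactant end of the path, by 0.4 kcal/mol, which counts as about the same, both in electronic energy in the gas phase. What remains is this level's value for the energy of the enol, and the single points deliver a reaction energy of 12.1 kcal/mol in electronic energy between the minima at the two ends of the path at ωB97M-V/def2-TZVP//B3LYP-D3(BJ)/def2-SVP in the gas phase.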